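In `C=[CH:8][O:2]/[C:3](N)=[C:4](\C)O>>C=[CH:8][C@:4](C)(O)[C:3](N)=[O:2]`, C4-C8 has to be made and C8-O2 has to be broken: what does the barrier of that step come to in two kinds of calculation, and what do I allow for on a next step of its kind?

A class here gathers steps in which the same bonds change; in this step a carbon-carbon bond forms, a carbon-oxygen bond breaks, a carbon-oxygen single bond becomes a double bond and a carbon-carbon double bond becomes a single bond; its fellow members are steps that start from one molecule, from a public data set, recomputed here. The sorting looks at the changing bonds and at which of them share an atom, at nothing beyond in the molecule; the members hold up to 10 non-hydrogen atoms.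

Take the reactant first. It is one open-chain molecule with O2 between two unsaturated carbons. On one side stands C8, a vinyl carbon with one hydrogen, double-bonded to a terminal methylene. On the other side stands C3, which carries an amino group and is double-bonded to C4. C4 bears a methyl group and a hydroxyl group. The vinyl group passes from O2 to C4 in this one step. C3-O2 rises to a double bond, and C3-C4 drops to a single bond. At the saddle point the reacting atoms C8, O2, C3 and C4 form a ring of four atoms. The product is a primary amide: C3 now bears the carbonyl oxygen O2, the amino group and C4. C4 is a stereocentre, drawn with one configuration, and bears the vinyl group, the methyl group, the hydroxyl group and C3.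

Geometries from B3LYP-D3(BJ)/def2-SVP; on them electronic energies in the gas phase, barriers from the minimum at the reactant end of the path. From M06-2X/def2-TZVP to ωB97M-V/def2-TZVP this step's barrier goes from 54.2 kcal/mol to 51.1 kcal/mol: by -3.1 kcal/mol. In its class, 82 steps computed alike, the same change comes to -3.0 kcal/mol in the median and to between -3.8 kcal/mol and -1.1 kcal/mol in eight of ten: this step lies inside that span. For a next step computed alike expect the barrier at ωB97M-V/def2-TZVP within 1.9 kcal/mol of its barrier at M06-2X/def2-TZVP plus the class's median: eight of ten or more of the counted steps lay inside. If nothing is added, this step's barrier at M06-2X/def2-TZVP is 3.1 kcal/mol off the one at ωB97M-V/def2-TZVP; with the median added the sum reads 51.2 kcal/mol and misses by 0.1 kcal/mol: within the allowance. This step belongs to the 82 steps counted.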